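The bonds to be made and broken are named by the labels of `CCO[C:8](=[CH2:9])[CH2:3][Se@:4](C)=[O:1]>>CCO[C:8]([CH2:9][O:1][Se:4]C)=[CH2:3]`: C9-O1 forms and C3-Se4 breaks. The step drawn here, read from left to right, is a [2,3]-sigmatropic rearrangement of an allylic sulfoxide or selenoxide (the Mislow-Evans type).

The reactant `CCO[C:8](=[CH2:9])[CH2:3][Se@:4](C)=[O:1]` is a single open chain with no ring as drawn. Its three-carbon allyl unit runs from C9 through C8 to C3. C9 is a terminal methylene carbon, joined to C8 by a double bond. C8, the central carbon, carries an ethoxy group through that group's oxygen and is joined to C3 by a single bond. C3 is a methylene carbon that links the allyl unit to Se4. Se4 carries a methyl group and O1, which is drawn with a double bond to selenium, and the stereo mark of the reactant stands at this atom. O1 has no bond to carbon in the reactant, and C9 lies at the opposite end of the allyl unit from the carbon that holds selenium.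

Three further bonds change in the same step. C9-C8 drops to a single bond, C8-C3 rises to a double bond, and Se4-O1 drops to a single bond. The ethoxy and methyl groups stand on no bond that changes. At the saddle point, the reacting atoms form a ring of five atoms: C9, C8, C3, Se4 and O1.

The product `CCO[C:8]([CH2:9][O:1][Se:4]C)=[CH2:3]` has a new carbon-oxygen link at C9 and a new terminal methylene at C3. O1 now joins C9 to Se4, which bears the methyl group and no stereo mark.

Electronic energies in the gas phase, barriers from the reactant at its lowest located minimum; both levels on geometries from B3LYP-D3(BJ)/def2-SVP. From M06-2X/def2-TZVP to ωB97M-V/def2-TZVP this step's barrier goes from 23.3 kcal/mol to 23.3 kcal/mol: by 0.0 kcal/mol. Eight of ten of the 114 steps of its class computed alike show a move between -0.2 kcal/mol and +1.0 kcal/mol, with a median of +0.5 kcal/mol: this step lies inside that span. Between M06-2X/def2-TZVP and ωB97M-V/def2-TZVP the class's median move is small, +0.5 kcal/mol: on a next step of this class computed alike it is the allowance that counts: 0.7 kcal/mol around the barrier at M06-2X/def2-TZVP with the median added, as in eight of ten or more of these steps. For this step too the sum came within the allowance: 23.8 kcal/mol, 0.5 kcal/mol from its barrier at ωB97M-V/def2-TZVP; with nothing added the two barriers lie 0.0 kcal/mol apart; this step is itself among the 114 steps counted.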